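Look at the reaction as drawn, and start with the groups that sit on or next to its reacting atoms: `Fc1ccc([C:3]#[N+:8][N-:6][C:2](c2ccccc2)=[O:7])cc1>>Fc1ccc(-[c:3]2[o:7][c:2](-c3ccccc3)[n:6][n:8]2)cc1`. As drawn, from left to right, this step is a ring closure of an N-acyl nitrile imine to a 1,3,4-oxadiazole.

What do you find at the two ends of the reactant? At the left end, C3 carries a phenyl ring with a fluorine para to the point of attachment. At the right end, C2 carries an unsubstituted phenyl ring. Between these two carbons stand two nitrogens, N8 next to C3 and N6 next to C2, and that makes an open chain of four atoms with an aryl group at each end.

What about the bonds along that chain? C3 is joined to N8 by a triple bond, and N8 bears a formal positive charge. N6 bears a formal negative charge and has a single bond to C2. C2 is the carbon of a carbonyl group, with a double bond to O7. The two formal charges sit on neighbouring nitrogens, and the molecule as a whole is neutral.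

Does anything leave? No: one molecule becomes one molecule, and both sides hold the same atoms. Which bond is new? C3-O7 forms, and it is the one bond that forms in this step. The other changes are changes of order. C3-N8 drops from a triple to a double bond, C2-O7 drops to a single bond, and N6-C2 rises to a double bond.

And what is new in the product? You now have a five-membered ring, and no formal charge remains. O7 bridges C3 and C2, and each of these two carbons still bears its aryl group.

B3LYP-D3(BJ)/def2-SVP, gas phase, for energies, geometries and harmonic frequencies alike; in this class one molecule passes through the saddle point, and both barriers count from the reactant at its lowest located minimum. Vibrations keep half a quantum each even at absolute zero: the zero-point energy; its change on the way to the saddle point goes into the barrier. A correction of -0.5 kcal/mol leads from 6.4 kcal/mol in electronic energy to 5.9 kcal/mol with zero-point energy. Over 97 counted reactions of the class: a median of -0.4 kcal/mol, -0.5 kcal/mol to -0.3 kcal/mol for four in five. A margin of 0.1 kcal/mol around the electronic barrier less 0.4 kcal/mol took in at least four in five of these reactions: keep it for a further reaction. Here: 6.0 kcal/mol with the median correction, 5.9 kcal/mol by the calculation: 0.1 kcal/mol apart, inside the margin.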